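`C[C@@H:4]1[CH2:9][C:2](Cl)=[N:6]1>>C/[CH:4]=[N:6]/[C:2](Cl)=[CH2:9]`

`C[C@@H:4]1[CH2:9][C:2](CC#N)=[N:6]1>>C/[CH:4]=[N:6]/[C:2](CC#N)=[CH2:9]`

One class holds both reactions shown: taken from left to right as drawn, either one is a four-electron ring opening of a 1-azetine.

One group is swapped: a chlorine atom in the chloro member, a cyanomethyl group in the cyanomethyl member. For both members the left-hand side is a four-membered ring with one nitrogen and one double bond, and the right-hand side is an open chain with two double bonds. In the ring, N6 carries a double bond to C2 and a single bond to C4, and the methylene carbon C9 links C2 to C4. C9-C4 breaks, which opens the ring. C9-C2 rises to a double bond, so C9 is a terminal methylene on the right-hand side. N6-C4 rises to a double bond. C2-N6 drops to a single bond. On both sides the swapped group sits on C2, itself an atom whose bonds change, attached through the chlorine in one member and through the methylene carbon of the cyanomethyl group in the other. C9, one end of the broken bond, is a neighbour of C2.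

Neither the kind of energy nor the medium changes: each number is an electronic reaction energy in the gas phase; at neither level is a structure relaxed again: reactants and products stand as optimised at B3LYP-D3(BJ)/def2-SVP; right-hand side less left-hand side, taken between the reactant and the product, each at its lowest located minimum: that is either member's reaction energy; a difference of 1.0 kcal/mol or less is too close to call; above that, the lower reaction energy is the more negative or less positive one.

At M06-2X/def2-TZVP, -4.2 kcal/mol is computed as the reaction energy of the chloro member, -5.5 kcal/mol as that of the cyanomethyl member; the two differ by 1.3 kcal/mol, with the cyanomethyl member the lower.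

The chloro member's reaction energy at ωB97M-V/def2-TZVP amounts to -2.4 kcal/mol, the cyanomethyl member's to -3.7 kcal/mol, so that the cyanomethyl member lies 1.3 kcal/mol lower.

Subtracting the chloro member's reaction energy from the cyanomethyl member's gives the energy of a formal exchange: the cyanomethyl member's reaction forwards, the chloro member's backwards.

Between M06-2X/def2-TZVP and ωB97M-V/def2-TZVP the shifts in reaction energy are +1.8 kcal/mol for the chloro member, +1.8 kcal/mol for the cyanomethyl member; the difference is -1.3 kcal/mol both times: unchanged to the tenth.

From 336 reactions of this class 399 pairs were formed and counted: the median shift of a reaction energy is 2.1 kcal/mol in size, the median change of a difference 0.2 kcal/mol; eight in ten differences change by 0.6 kcal/mol or less; a lower member is named at M06-2X/def2-TZVP in 296 pairs; at ωB97M-V/def2-TZVP that member stays lower in 273, gives way in none, and the call is too close in 23; this pair was itself counted.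

In the case of one more pair from this class, take the difference at ωB97M-V/def2-TZVP to be its value at M06-2X/def2-TZVP: within 0.6 kcal/mol of that value eight times out of ten; the ranking is kept in 273 of 296 ranked pairs; the 0.2 kcal/mol of a difference compares with 2.1 kcal/mol for a reaction energy on its own: at least double; the counts compare one setting with the other and give no verdict on either level.

In this pair the difference is the same to the tenth at both settings, within the rule's 0.6 kcal/mol; the cyanomethyl member stays the lower member, at M06-2X/def2-TZVP and at ωB97M-V/def2-TZVP.

How often such an estimate holds was counted on some computed cases of the class; for further cases it may hold less often.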